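Begin with the drawing: `Cl[C:7]#[N+:5][O-:8].CC[C:9](C(F)F)=[O:4]>>CC[C@@:9]1(C(F)F)[O:8][N:5]=[C:7](Cl)[O:4]1`. C7 carries a chlorine and is triply bonded to N5, which bears a positive charge; O8 sits on N5 and bears a negative one. C9 is a carbonyl carbon, double-bonded to O4, and it carries an ethyl group and a difluoromethyl group. Two bonds form, C7-O4 and O8-C9. O4-C9 drops to a single bond, and C7-N5 drops to a double bond. The ring in the product holds five atoms: C9, O8, N5, C7 and O4.

The step drawn here, read from left to right, is a 1,3-dipolar cycloaddition of a nitrile oxide to a carbonyl group.

How high is the barrier of this step? And what has to be known before such a number means anything: which kind of energy, and counted from where? A height with neither attached tells the reader nothing yet.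

One convention has to stand before any height is named: unless the sentence names something else, read every energy as electronic energy at ωB97M-V/def2-TZVP on geometries from B3LYP-D3(BJ)/def2-SVP in the gas phase and every barrier as measured from the separated molecules. On that footing the step faces a barrier that comes to 7.6 kcal/mol above the separated molecules, in electronic energy at ωB97M-V/def2-TZVP//B3LYP-D3(BJ)/def2-SVP in the gas phase.

Is bare electronic energy enough? Zero-point energy is the vibrational energy that a molecule keeps even in its lowest state. With that term included, the step has a barrier that comes to 8.6 kcal/mol above the separated molecules, in electronic energy with zero-point energy at ωB97M-V/def2-TZVP//B3LYP-D3(BJ)/def2-SVP in the gas phase. What does enthalpy say? The calculation finds a barrier that comes to 7.5 kcal/mol above the separated molecules, in enthalpy at ωB97M-V/def2-TZVP//B3LYP-D3(BJ)/def2-SVP in the gas phase.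

Free energy needs two further things named with it: a treatment of the low modes and a standard state. The harmonic treatment yields a barrier that comes to 23.0 kcal/mol above the separated molecules, in free energy (harmonic, 1 atm) at ωB97M-V/def2-TZVP//B3LYP-D3(BJ)/def2-SVP in the gas phase. Handling the low modes after Grimme leads to a barrier that comes to 21.8 kcal/mol above the separated molecules, in free energy (low modes after Grimme, 1 atm) at ωB97M-V/def2-TZVP//B3LYP-D3(BJ)/def2-SVP in the gas phase. What happens with the other standard state? The harmonic treatment there comes out as a barrier that comes to 21.1 kcal/mol above the separated molecules, in free energy (harmonic, 1 M) at ωB97M-V/def2-TZVP//B3LYP-D3(BJ)/def2-SVP in the gas phase. The Grimme treatment on that same state brings a barrier that comes to 19.9 kcal/mol above the separated molecules, in free energy (low modes after Grimme, 1 M) at ωB97M-V/def2-TZVP//B3LYP-D3(BJ)/def2-SVP in the gas phase.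

All of these start from the separated molecules. Is that the only place to start counting? The minimum at the reactant end of the path is the complex of the two partners, a zero of its own. From that zero the step has a barrier that comes to 13.5 kcal/mol above the complex of the two partners, in electronic energy at ωB97M-V/def2-TZVP//B3LYP-D3(BJ)/def2-SVP in the gas phase. How far apart do the two zeros lie? Counted from the complex of the two partners the barrier in electronic energy at B3LYP-D3(BJ)/def2-SVP in the gas phase is 7.2 kcal/mol higher than counted from the separated molecules. Keep basis-set superposition in mind: with a double-zeta basis, partners that sit close use each other's basis functions, so the complex and the saddle point both come out a few kcal/mol too low relative to the separated molecules.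

Where does the step lead, once the ring has closed?

The path ends with a -34.2 kcal/mol reaction energy between the minima at the two ends of the path, in electronic energy at B3LYP-D3(BJ)/def2-SVP in the gas phase. The same two ends also give a -43.4 kcal/mol reaction energy between the minima at the two ends of the path, in electronic energy at ωB97M-V/def2-TZVP//B3LYP-D3(BJ)/def2-SVP in the gas phase.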